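In `CC(=O)O[C:4](=[CH2:8])[N-:5][N+:3]#[C:6]c1ccccc1>>CC(=O)O[C:4]1=[N:5][N:3]=[C:6](c2ccccc2)[CH2:8]1` one bond has to be made, C6-C8, and no bond is broken outright; N5-C4, C6-N3 and C4-C8 change their order. The step drawn here, read from left to right, is a 1,5-electrocyclisation of an N-vinyl nitrile imine.

The reactant `[CH2:8]=[C:4]([N-:5][N+:3]#[C:6]c1ccccc1)OC(C)=O` is an open chain of five reacting atoms, running C8, C4, N5, N3, C6. One end of the chain is C8, a methylene end that bears two hydrogens and is joined to C4 by a double bond. C4 carries the acetate group through a single bond to oxygen, and a single bond joins it to N5. N5 bears a formal negative charge and has two neighbours, C4 and N3. N3 bears a formal positive charge and is joined to C6 by a triple bond. The other end of the chain is C6, which carries a phenyl group. The two formal charges stand on adjacent nitrogen atoms, and the nitrogen-nitrogen link between them is a single bond on both sides of the arrow. The two ends of the chain, C8 and C6, are the atoms that the new bond C6-C8 joins. Neither the oxygen on C4 nor the phenyl carbon on C6 stands among the atoms whose bonds change as drawn.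

In the product `CC(=O)O[C:4]1=[N:5][N:3]=[C:6](c2ccccc2)[CH2:8]1`, the new bond C6-C8 closes a ring of five atoms. N5-C4 is now a double bond, C6-N3 is a double bond in place of the triple bond, and C4-C8 is a single bond. The formal charges of the reactant are gone. C8 is a ring methylene group between C4 and C6, bearing its two hydrogens; C4 keeps the acetate group and C6 the phenyl group.

Counted from the reactant at its lowest located minimum; in this class one molecule passes through the saddle point; all at B3LYP-D3(BJ)/def2-SVP in the gas phase, the geometries and harmonic frequencies too. Added here is the change in zero-point energy, the energy that a molecule's vibrations keep even at absolute zero. In electronic energy 19.3 kcal/mol, with zero-point energy 18.5 kcal/mol: this reaction's correction comes to -0.8 kcal/mol. 99 reactions counted for the class: a median correction of -0.7 kcal/mol, four in five between -0.8 kcal/mol and -0.5 kcal/mol. Taking 0.7 kcal/mol off the electronic barrier of each of these reactions gave the one with zero-point energy to within 0.2 kcal/mol in at least four cases in five: the margin to keep. Here: 18.6 kcal/mol with the median correction, 18.5 kcal/mol by the calculation: 0.1 kcal/mol apart, inside the margin.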